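Two bonds have to form in `N#CC[N:2]=[N+:3]=[N-:6].FC(F)(F)c1ccc(C[C:5]#[CH:4])cc1>>N#CC[n:2]1[n:3][n:6][cH:4][c:5]1Cc1ccc(C(F)(F)F)cc1`: N2-C5 and N6-C4. N2 is the azide nitrogen that bears the cyanomethyl group, and N6 is the terminal nitrogen with the formal negative charge; N3, between them, carries the formal positive charge. C4 is the alkyne carbon that bears hydrogen, and C5 carries the methylene link to the benzene ring with its trifluoromethyl group. N2-N3 and N3-N6, each drawn double in the azide, become ring bonds of the product, and so does C5-C4, drawn triple. That ring has five members, three nitrogens and two carbons, and the two substituents stand on neighbouring ring atoms, N2 and C5. The step drawn here, read from left to right, is a 1,3-dipolar cycloaddition of an azide to an alkyne. In the transition state the reacting atoms N2, N3, N6, C4 and C5 form a ring of five atoms.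

How high does that saddle point stand above the complex of the two partners? Does the number stay put when the kind of energy changes, from bare electronic energy through zero-point energy and enthalpy to free energy? And where does the path end?

Here the level is ωB97M-V/def2-TZVP//B3LYP-D3(BJ)/def2-SVP in the gas phase, energies are told in electronic energy and a barrier is measured from the complex of the two partners, save where something else is named. On this footing, the climb comes out as a 24.0 kcal/mol barrier at ωB97M-V/def2-TZVP//B3LYP-D3(BJ)/def2-SVP in the gas phase, in electronic energy, above the complex of the two partners. Zero-point vibration enters next, and the calculation returns a 24.0 kcal/mol barrier at ωB97M-V/def2-TZVP//B3LYP-D3(BJ)/def2-SVP in the gas phase, in electronic energy with zero-point energy, above the complex of the two partners. Going from electronic energy to electronic energy with zero-point energy at B3LYP-D3(BJ)/def2-SVP in the gas phase moves the barrier, counted from the complex of the two partners, by 0.0 kcal/mol: the two values count as about the same. The enthalpy of activation is the difference in enthalpy between the transition state and its starting point, each taken as electronic energy plus zero-point and thermal terms. For this quantity the saddle point stands at a 23.1 kcal/mol barrier at ωB97M-V/def2-TZVP//B3LYP-D3(BJ)/def2-SVP in the gas phase, in enthalpy, above the complex of the two partners. Free energy comes next, with every vibration treated as harmonic, and the climb is a 24.4 kcal/mol barrier at ωB97M-V/def2-TZVP//B3LYP-D3(BJ)/def2-SVP in the gas phase, in free energy (harmonic, 1 atm), above the complex of the two partners. The low modes, handled in their own way, lead to a 24.6 kcal/mol barrier at ωB97M-V/def2-TZVP//B3LYP-D3(BJ)/def2-SVP in the gas phase, in free energy (low modes after Grimme, 1 atm), above the complex of the two partners. Passing to the other standard state, the harmonic treatment gives a 24.4 kcal/mol barrier at ωB97M-V/def2-TZVP//B3LYP-D3(BJ)/def2-SVP in the gas phase, in free energy (harmonic, 1 M), above the complex of the two partners. The low-mode treatment there gives a 24.6 kcal/mol barrier at ωB97M-V/def2-TZVP//B3LYP-D3(BJ)/def2-SVP in the gas phase, in free energy (low modes after Grimme, 1 M), above the complex of the two partners.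

With the saddle point placed, the open question is the other end of the path. The step has a reaction energy of -67.5 kcal/mol at B3LYP-D3(BJ)/def2-SVP in the gas phase, in electronic energy, between the minima at the two ends of the path. The step also has a reaction energy of -68.9 kcal/mol at ωB97M-V/def2-TZVP//B3LYP-D3(BJ)/def2-SVP in the gas phase, in electronic energy, between the minima at the two ends of the path.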